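The bonds to make and break in `CS[C:8](=[S:9])[O:4][C@@H:5](C(C)(C)C)[CH2:7][N+](=O)[O-]>>CS[C:8]([SH:9])=[O:4].CC(C)(C)/[CH:5]=[CH:7]\[N+](=O)[O-]` are three: H7-S9 forms, H7-C7 breaks and C5-O4 breaks. The step drawn here, read from left to right, is a Chugaev elimination.

What does the reactant carry at these atoms? C8 holds a methylthio group, a double bond to S9 and a single bond to O4. O4 links C8 to C5, a stereocentre that bears one hydrogen, a tert-butyl group and C7. C7 is a methylene carbon with a nitro group, and H7 is one of its two hydrogens.

Which atom takes up H7? S9 takes it from C7, and at the saddle point the reacting atoms form a ring of six atoms.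

What is new on the product side? One molecule has become two. O4-C8 rises to a double bond and C8-S9 drops to a single bond, with the former H7 now on S9. C7-C5 rises to a double bond, which bears the tert-butyl group on C5 and the nitro group on C7, drawn cis, and the stereocentre is gone.

Counted from the reactant at its lowest located minimum: electronic energies, gas phase, geometries from B3LYP-D3(BJ)/def2-SVP throughout. This step's barrier reads 49.0 kcal/mol at M06-2X/def2-TZVP and 47.3 kcal/mol at ωB97M-V/def2-TZVP, a move by -1.7 kcal/mol. Among the 105 steps of its class computed alike the median move is -1.6 kcal/mol; between -2.0 kcal/mol and -1.1 kcal/mol lie eight of ten: this step lies inside that span. A next step of this class computed alike: its barrier at M06-2X/def2-TZVP plus the class's median, give or take 0.5 kcal/mol, is what to expect at ωB97M-V/def2-TZVP: it held in eight of ten or more of these steps. With nothing added this step's barriers at M06-2X/def2-TZVP and at ωB97M-V/def2-TZVP lie 1.7 kcal/mol apart; once the median is added the distance is 0.1 kcal/mol (the sum: 47.4 kcal/mol): within the allowance. This step is itself among the 105 steps counted.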